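`C=[C:8]([C:5](N)=O)/[C:1](N)=[CH:2]/O`

A: Two bonds carry this rearrangement. C5-C2 forms, and C5-C8 breaks. C5 is the carbonyl carbon of the amide group, so the whole amide group moves from C8 to C2.

B: Show me both structures with their labels.

A: The reactant is `C=[C:8]([C:5](N)=O)/[C:1](N)=[CH:2]/O`, the product `C=[C:8]=[C:1](N)[C@@H:2](O)[C:5](N)=O`. In the reactant C8 bears a terminal methylene group, the amide carbon C5, and C1. C1 bears an amino group and is doubly bonded to C2, which carries the hydroxyl group.

B: And what becomes of the chain between C8 and C2?

A: C1-C2 drops to a single bond. C1-C8 rises to a double bond. C8 keeps its double bond to the methylene end, so the product has two double bonds meeting at C8, and C2 becomes a stereocentre with four different neighbours.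

B: Which atoms take part at the saddle point?

A: C5, C8, C1 and C2; the reacting atoms form a ring of four atoms at the transition state.

B: Then my questions. Does the amide carbon bind to C2 and let go of C8 at once, or one after the other? Where on the path does the transition state lie? And how high is it?

A: Some conventions, then we walk the path. Note that by bond order is meant the Wiberg bond order in the IAO basis, by charge the IAO charge. Also, energies are given in electronic energy at B3LYP-D3(BJ)/def2-SVP in the gas phase, unless something else is named, and a barrier is counted from the minimum at the reactant end of the path.

B: Start at the reactant end of the bond-changing stretch. Where does C5 stand relative to its old and new partners?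

A: In the calculation, 1% into the stretch of the path in which the bonds change, the electronic energy at B3LYP-D3(BJ)/def2-SVP in the gas phase stands at 37.3 kcal/mol above the minimum at the reactant end of the path; C5-C2 is 2.42 Å long (bond order 0.06), C5-C8 is 1.53 Å long (0.93).

B: Next I want a point beyond the top, again looking at both contacts of C5.

A: There, 74% into that stretch the energy stands at 65.4 kcal/mol; C5-C2 is 1.60 Å long (bond order 0.84), C5-C8 is 1.89 Å long (0.43).

B: And the top itself, where does it sit between those two?

A: The computed path says that the transition state comes at 61% of the stretch of the path in which the bonds change.

B: How are the two contacts of C5 balanced there?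

A: The optimised saddle point answers that: at the transition state, C5-C2 is further along than C5-C8.

B: How high is the climb?

A: The geometry's own level yields a 69.0 kcal/mol barrier in electronic energy above the minimum at the reactant end of the path at B3LYP-D3(BJ)/def2-SVP in the gas phase. A single-point energy on the same structures returns a 65.9 kcal/mol barrier in electronic energy above the minimum at the reactant end of the path at ωB97M-V/def2-TZVP//B3LYP-D3(BJ)/def2-SVP in the gas phase.

B: That leaves the sequence of the two bonds at C5.

A: On the sequence, along the path C5-C2 changes before C5-C8.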